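`C[C:9]#[N+:1][N-:4][C:5](c1ccc([N+](=O)[O-])cc1)=[O:7]`

Which bonds have to be made and broken among C9, N1, N4, C5 and O7? You read them off the reaction as drawn: `C[C:9]#[N+:1][N-:4][C:5](c1ccc([N+](=O)[O-])cc1)=[O:7]>>C[c:9]1[n:1][n:4][c:5](-c2ccc([N+](=O)[O-])cc2)[o:7]1`. As drawn, from left to right, this step is a ring closure of an N-acyl nitrile imine to a 1,3,4-oxadiazole.

Now take the reactant atom by atom. What do you find at C9? A methyl group, and a triple bond to N1, which carries the formal positive charge. N1 is joined in turn to N4, and N4 carries the formal negative charge: you have the two opposite charges on neighbouring nitrogens. Next along the chain stands C5, bonded to N4 by a single bond. C5 is a carbonyl carbon, with a double bond to O7 and a single bond to a phenyl ring, and that ring bears a nitro group para to C5. The methyl group and the para-nitrophenyl group lie outside the five-atom chain, and the drawn structures leave both unchanged.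

What has to happen to get from there to the product? O7 and C9 are the two ends of the chain, and in the reactant they are not bonded to each other. C9-O7 forms, and it is the one new bond. No bond breaks outright. The other three changes are changes of order, all in the same step: C9-N1 drops to a double bond, N4-C5 rises to a double bond, and C5-O7 drops to a single bond.

And what is new in the product? A five-membered ring, with the formal charges gone, and O7 now bridging C9, which bears the methyl group, and C5, which bears the para-nitrophenyl group.

Both barriers are electronic energies in the gas phase, counted from the reactant at its lowest located minimum, on geometries from B3LYP-D3(BJ)/def2-SVP. At B3LYP-D3(BJ)/def2-SVP this step's barrier is 7.2 kcal/mol, at B3LYP-D3(BJ)/def2-TZVP 6.5 kcal/mol: a move by -0.7 kcal/mol. In its class, 97 steps computed alike, the same change comes to -0.2 kcal/mol in the median and to between -0.9 kcal/mol and -0.1 kcal/mol in eight of ten: this step lies inside that span. A small median move, -0.2 kcal/mol: what counts on a next step of this class computed alike is the allowance, 0.7 kcal/mol around the barrier at B3LYP-D3(BJ)/def2-SVP with the median added: it held in eight of ten or more of these steps. For this step the sum is 7.0 kcal/mol and the barrier at B3LYP-D3(BJ)/def2-TZVP 6.5 kcal/mol: 0.5 kcal/mol apart, within the allowance; with nothing added the two barriers lie 0.7 kcal/mol apart; this step is one of the 97 steps counted.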